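`n1c2ccccc2c(COc2ccc([C@H]3NC(=O)[C@@]4([CH:4]C4)C3)cc2)cc1C.[CH:9](=[CH2:6])C#N`

The bonds to look at are C4-C6 and C6-C9, in the reaction as drawn: `n1c2ccccc2c(COc2ccc([C@H]3NC(=O)[C@@]4([CH:4]C4)C3)cc2)cc1C.[CH:9](=[CH2:6])C#N>>c1cc([C@@H]2C[C@@]3(C[C@H:4]3[CH2:6][CH:9]C#N)C(N2)=O)ccc1OCc1c2c(cccc2)nc(c1)C`. In kind, the step is an addition of a carbon radical to an alkene bearing an acceptor group. C4-C6 forms, no bond breaks, and C6-C9 becomes a single bond.

Now the groups around these atoms. The substrate carries a three-membered ring that shares one carbon with a five-membered lactam. C4 is a member of the three-membered ring, and it bears one hydrogen and the unpaired electron. The shared carbon is bonded to C4 and also holds the lactam carbonyl. In the acrylonitrile, C6 is the methylene end and C9 bears the cyano group. In the product the unpaired electron is on C9, next to the cyano group.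

How close are C4 and C6 at the saddle point, and how much has C6-C9 stretched there? The calculation shows a C4-C6 distance of 2.39 Å at the saddle, with C6-C9 of length 1.35 Å at the saddle. On the reactant side, the alkene shows C6-C9 measuring 1.33 Å at the path's start. On the product side, the computed structure shows a C4-C6 distance of 1.52 Å in the path's last minimum and a C6-C9 distance of 1.49 Å at the product end.

Next come the energies. For these, the scale is gas-phase electronic energy, from the complex of the two partners. Behind both energies and geometries stands a neural network potential named OrbMol v2. How high does the barrier lie? The climb comes out as a 2.8 kcal/mol barrier. And where does the step finish? The calculation puts it at a reaction energy of -39.7 kcal/mol, between the path's two minima. The barrier is counted from a single arrangement and conformer of the partners, and a lower one may exist. The potential mimics ωB97M-V/def2-TZVPD.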